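Let us begin with the drawing, and with what sits on the atoms that react: `[CH:8]#[N+:1][CH2-:9].N#CC[CH:5]=[CH2:2]>>N#CC[C@H:5]1[CH:8]=[N:1][CH2:9][CH2:2]1`. That is the hydrogen member. Look at `[CH:8]#[N+:1][CH2-:9]` on the left. C8 carries a hydrogen and a triple bond to N1, N1 bears a formal plus charge, and C9 is a methylene end with a formal minus charge. Now look at the partner, `N#CC[CH:5]=[CH2:2]`. C2 is the methylene end of the double bond, and C5 carries a hydrogen and a methylene arm that ends in a cyano group.

What must happen to these two molecules? Two bonds form, C8-C5 and C9-C2, while C8-N1 drops to a double bond and C5-C2 drops to a single bond. The product of the hydrogen member, `N#CC[C@H]1C=NCC1`, holds a ring of five atoms with one nitrogen in it, and the cyano arm stays outside that ring.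

What differs from member to member? Every member uses the same alkene, and the one change stands directly on a reacting atom, C8. The phenyl member starts from `[CH2-:9][N+:1]#[C:8]c1ccccc1`, the ethyl member from `[CH2-:9][N+:1]#[C:8]CC` and the methyl member from `[CH2-:9][N+:1]#[C:8]C`. You can sort them as drawn. Ethyl and methyl join C8 through a saturated carbon, phenyl joins it through a carbon of a six-membered ring, and hydrogen puts no carbon there at all. In the phenyl product, `N#CC[C@@H:5]1[C:8](c2ccccc2)=[N:1][CH2:9][CH2:2]1`, you can see the group still sitting on C8, with N1 on one side of that atom and C5 on the other.

So how would the barriers line up if you had only these structures? A blind forecast tried exactly that. The forecaster pictured a dipole that must bend on its way to the transition state, and it expected the cost of that bending to weigh heavily in the barrier, along with the room around the forming C8-C5 bond. The forecaster reasoned that the hydrogen member should be the easiest case, because hydrogen has no conjugation to give up and adds no size beside C5. The forecaster expected a rise for methyl, because that group should add size at the end that approaches C5 and should slightly stabilize the linear dipole. The forecaster thought that ethyl should behave like methyl but be somewhat larger, and that its barrier would stand a little above the methyl one. The forecaster expected that phenyl would have the highest barrier of the four, because the ring should conjugate with the dipole and make the starting molecule considerably more stable; that conjugation should be partly lost as C8 bends, and the ring should add the greatest size beside C5.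

Time for numbers, and one convention comes with them: here the level is ωB97M-V/def2-TZVP//B3LYP-D3(BJ)/def2-SVP in the gas phase, energies are told in electronic energy and a barrier is measured from the separated molecules, save where something else is named. How high are the barriers, then? The blind forecast that the barriers would rise in the order the hydrogen member, the methyl member, the ethyl member and the phenyl member does not hold: in rising order of the barrier in electronic energy above the separated molecules at ωB97M-V/def2-TZVP//B3LYP-D3(BJ)/def2-SVP in the gas phase: the ethyl member, 3.1 kcal/mol, and the methyl member, 3.2 kcal/mol, and the phenyl member, 3.3 kcal/mol, about the same; the hydrogen member, 5.0 kcal/mol. Keep in view a range of 1.9 kcal/mol between the lowest and the highest value of the barrier in electronic energy above the separated molecules at ωB97M-V/def2-TZVP//B3LYP-D3(BJ)/def2-SVP in the gas phase in the series.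

What else changes from member to member? Start with the reaction energy. In rising order of the reaction energy in electronic energy between the separate, relaxed molecules of the two sides at ωB97M-V/def2-TZVP//B3LYP-D3(BJ)/def2-SVP in the gas phase: the phenyl member, -78.5 kcal/mol, and the ethyl member, -78.3 kcal/mol, and the methyl member, -78.1 kcal/mol, about the same; the hydrogen member, -76.2 kcal/mol.

Now to the atoms themselves, and another convention: the charges are IAO charges and the bond orders are of Wiberg's kind, in the IAO basis, at B3LYP-D3(BJ)/def2-SVP. Begin with C8, the atom that carries the varied group. In rising order of the charge on C8 at the transition state: the hydrogen member, -0.13 e; the ethyl member, 0.03 e, and the phenyl member, 0.03 e, about the same; the methyl member, 0.06 e.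

And what about C9, at the other end of the three-atom unit? The calculation has a charge of -0.21 e on C9 at the transition state of the hydrogen member, beside a charge of -0.23 e on C9 at the transition state of the phenyl member. Then come a charge of -0.24 e on C9 at the transition state of the ethyl member and a charge of -0.25 e on C9 at the transition state of the methyl member.

What about the alkene carbons? Here you find a charge of -0.14 e on C5 at the transition state of the hydrogen member and a charge of -0.32 e on C2. The methyl case shows a charge of -0.15 e on C5 at the transition state of the methyl member and a charge of -0.32 e on C2.

One question remains: how far have the two new bonds come at the saddle point? The transition state is early in all four members. Take the members one at a time, in the order you met them. C8-C5 has covered 25% of the way to its product bond order at the transition state of the hydrogen member, and C9-C2 has covered 27% of the way to its product bond order. C9-C2 and C8-C5 are about equally far along at the transition state of the hydrogen member.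

Turn to the ring on C8: C8-C5 has covered 23% of the way to its product bond order at the transition state of the phenyl member, and C9-C2 has covered 25% of the way to its product bond order. C9-C2 and C8-C5 are about equally far along at the transition state of the phenyl member.

Now the two saturated groups. C8-C5 has covered 24% of the way to its product bond order at the transition state of the ethyl member, and C9-C2 has covered 26% of the way to its product bond order. C9-C2 and C8-C5 are about equally far along at the transition state of the ethyl member. C8-C5 has covered 24% of the way to its product bond order at the transition state of the methyl member, and C9-C2 has covered 26% of the way to its product bond order. Finally, at the transition state of the methyl member, C9-C2 and C8-C5 are about equally far along.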